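How much does the barrier of this step change when the same structures are taken to other levels of theory?

Start with what the drawing shows: `C[C:1](=[C:3]=[CH:4]O)[C:5](C)(C)[CH3:8]>>C[C:5](C)=[CH2:8].C[C:1]#[C:3][CH2:4]O`. Look at the reactant. The carbons C1, C3 and C4 form a chain joined by two cumulated double bonds. C1 carries a methyl group and the quaternary carbon C5. C4 carries a hydroxyl group and one hydrogen. C5 carries two methyl groups and C8, a third methyl carbon, and H8 is one of the hydrogens on C8. So a tert-butyl group sits on C1, at the far end of the chain from the hydroxyl group.

Now compare the two sides. The C4-H8 bond forms and the C8-H8 bond breaks, so H8 travels from C8 to C4. C5-C1 breaks, and C5-C8 rises to a double bond, which gives the alkene with two methyl groups on C5. C4-C3 drops to a single bond, and C1-C3 is drawn as a triple bond in the second product, which keeps the hydroxyl group on C4. All of these changes belong to the same step. At the saddle point the reacting atoms form a ring of six atoms: C1, C3, C4, H8, C8 and C5.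

The saddle point and the minima on both sides were optimised at B3LYP-D3(BJ)/def2-SVP, and every other level is a single point on those structures. What is open can be put as questions. How far does the barrier shift at each other level? How high is it then? And what is the energy between the two ends of the path?

What follows is electronic energy at B3LYP-D3(BJ)/def2-SVP in the gas phase wherever nothing else is named, with each barrier counted from the minimum at the reactant end of the path.

Begin with the level that shares its basis set with the geometry's own. Going from B3LYP-D3(BJ)/def2-SVP to B3LYP/def2-SVP//B3LYP-D3(BJ)/def2-SVP, in electronic energy in the gas phase, moves the barrier, counted from the minimum at the reactant end of the path, by 0.5 kcal/mol, which counts as about the same. Next comes a level with another functional and another basis set. Going from B3LYP-D3(BJ)/def2-SVP to M06-2X/def2-TZVP//B3LYP-D3(BJ)/def2-SVP, in electronic energy in the gas phase, raises the barrier, counted from the minimum at the reactant end of the path, by 4.4 kcal/mol. The remaining level keeps that second basis set and has a functional of its own. Going from B3LYP-D3(BJ)/def2-SVP to ωB97M-V/def2-TZVP//B3LYP-D3(BJ)/def2-SVP, in electronic energy in the gas phase, raises the barrier, counted from the minimum at the reactant end of the path, by 6.2 kcal/mol.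

Now the barriers themselves, in the same order of levels, with the geometry's own level at the head. Keeping the structures of the saddle point and of the minima on both sides as B3LYP-D3(BJ)/def2-SVP gave them, the barrier in electronic energy above the minimum at the reactant end of the path in the gas phase is 58.9 kcal/mol at B3LYP-D3(BJ)/def2-SVP, 59.4 kcal/mol at B3LYP/def2-SVP, 63.3 kcal/mol at M06-2X/def2-TZVP and 65.1 kcal/mol at ωB97M-V/def2-TZVP.

What about the two ends of the path? The level of the geometry has a reaction energy in electronic energy between the minima at the two ends of the path at B3LYP-D3(BJ)/def2-SVP in the gas phase that comes to 22.2 kcal/mol. The level with the same basis set has a reaction energy in electronic energy between the minima at the two ends of the path at B3LYP/def2-SVP//B3LYP-D3(BJ)/def2-SVP in the gas phase that comes to 19.3 kcal/mol. Next stands a reaction energy in electronic energy between the minima at the two ends of the path at M06-2X/def2-TZVP//B3LYP-D3(BJ)/def2-SVP in the gas phase that comes to 19.8 kcal/mol. The remaining level has a reaction energy in electronic energy between the minima at the two ends of the path at ωB97M-V/def2-TZVP//B3LYP-D3(BJ)/def2-SVP in the gas phase that comes to 21.0 kcal/mol.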